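Methyl member: `CC[C:1](C)=[N+:9]=[N-:6].C[C:4]#[CH:2]>>CC[C@@:1]1(C)[N:9]=[N:6][C:4](C)=[CH:2]1`. Cyclopropyl member: `CC[C:1](C)=[N+:9]=[N-:6].C1CC1[C:4]#[CH:2]>>CC[C@@:1]1(C)[N:9]=[N:6][C:4](C2CC2)=[CH:2]1`. The two reactions drawn here belong to one class: read from left to right, each is a 1,3-dipolar cycloaddition of a diazo compound to an alkyne.

One change between the two drawings: the group on C4 of the alkyne, which is methyl in the methyl member and cyclopropyl in the cyclopropyl member, a three-membered carbon ring joined through one of its carbons. C4 is itself a reacting atom: the changed group sits directly on an atom that takes on a new bond. The diazo compound is the same in both reactions. Its carbon, C1, carries an ethyl group and a methyl group and is double-bonded to N9, which bears the formal positive charge; N9 is double-bonded to the end nitrogen N6, which bears the formal negative charge. In the alkyne, C2 is the end carbon with its hydrogen and C4 the inner one, the two joined by a triple bond. For both members, two bonds form, C1-C2 and N6-C4, and none breaks as drawn. C1-N9 drops to a single bond, and C2-C4 drops to a double bond. Each product is a five-membered ring of C1, N9, N6, C4 and C2, with a double bond between the two nitrogens. C1 is a ring carbon carrying ethyl and methyl, drawn with one configuration; C2 has its hydrogen; C4 carries the methyl or cyclopropyl group.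

No structure is optimised anew for either level: the geometries are those of B3LYP-D3(BJ)/def2-SVP; all barriers here are electronic energies in the gas phase; the zero of both barriers is the separated molecules; gaps of 1.0 kcal/mol or less are left uncalled. At M06-2X/def2-TZVP, the methyl member has a barrier of 15.1 kcal/mol and the cyclopropyl member one of 13.5 kcal/mol; the cyclopropyl member's is the lower by 1.6 kcal/mol. At ωB97M-V/def2-TZVP the barrier is 13.4 kcal/mol for the methyl member and 11.7 kcal/mol for the cyclopropyl member, a gap of 1.7 kcal/mol with the cyclopropyl member as the lower. The change from M06-2X/def2-TZVP to ωB97M-V/def2-TZVP moves the methyl member's barrier by -1.7 kcal/mol and the cyclopropyl member's by -1.8 kcal/mol: the gap (the cyclopropyl member's barrier less the methyl member's) goes from -1.6 kcal/mol to -1.7 kcal/mol and so moves by 0.1 kcal/mol. For the 329 pairs counted in this class, which 315 reactions make up, by size, the median move is 1.7 kcal/mol for a barrier and 0.2 kcal/mol for a gap, and eight gaps of ten move by 0.5 kcal/mol or less; the order that is called at M06-2X/def2-TZVP, in 252 pairs, stands at ωB97M-V/def2-TZVP in 239, is turned round in none and is too close to call in 13; this pair is one of those counted. When a further pair of the class is taken up, the gap at ωB97M-V/def2-TZVP is estimated as the gap at M06-2X/def2-TZVP, plus or minus 0.5 kcal/mol in eight cases of ten; a single barrier is another matter: its median move, 1.7 kcal/mol, is at least twice the gap's, 0.2 kcal/mol; what is counted is how the change of level carries through a pair, not the error of either level. The gap of this pair moves by 0.1 kcal/mol, which lies within the 0.5 kcal/mol of eight in ten; the pair's order holds: the cyclopropyl member has the lower barrier at M06-2X/def2-TZVP and at ωB97M-V/def2-TZVP.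

How often such an estimate holds was counted on some computed cases of the class; for further cases it may hold less often.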